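I write the step down: `C[C:7]1=[CH:8][CH:2]=[CH:3]CC1.CN(C)C(=O)[C:5]#[CH:1]>>CN(C)C(=O)[C:5]1=[CH:1][C@@H:3]2CC[C@@:7]1(C)[CH:8]=[CH:2]2`. Two new bonds have to be made, C7-C5 and C3-C1. No bond breaks outright. C7-C8 drops to a single bond. C2-C3 drops to a single bond. C8-C2 rises to a double bond. C5-C1 is drawn triple in the alkyne and double in the product. C7 carries the methyl group. C5 carries the dimethylamide group. C1 carries a hydrogen. The reacting atoms, C7, C8, C2, C3, C1 and C5, form a ring of six atoms at the transition state. That fixes the bond changes for me.

As drawn, from left to right, this step is a Diels-Alder reaction with an alkyne as the dienophile. Turning an acyl group about its bond to the alkyne carbon can give more than one saddle point, and only one of them is given here, so its barrier is not shown to be the lowest; a check of eight reactions of amide, aldehyde, trifluoromethyl ketone and diester alkynes (b3lyp-d3bj with def2-svp, up to five starts each) found two to four, the two lowest about the same in height on six, close on two.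

I work with one saddle point now. What number do I call its barrier? Which zero do I count from? What do other levels make of the same structures? Where does the step end? I take these questions in order.

For the height, energies are given in electronic energy at ωB97M-V/def2-TZVP//B3LYP-D3(BJ)/def2-SVP in the gas phase and a barrier is counted from the separated molecules, unless something else is named. For this saddle point the calculation finds a barrier that comes to 17.0 kcal/mol in electronic energy above the separated molecules at ωB97M-V/def2-TZVP//B3LYP-D3(BJ)/def2-SVP in the gas phase.

Now the zero. The two partners also form a complex at the reactant end of the path. That minimum is a starting point of its own. I put my zero there, and the same saddle point carries a barrier that comes to 23.5 kcal/mol in electronic energy above the complex of the two partners at ωB97M-V/def2-TZVP//B3LYP-D3(BJ)/def2-SVP in the gas phase. How far apart do the two zeros lie at the level of the geometries? Counted from the complex of the two partners the barrier in electronic energy at B3LYP-D3(BJ)/def2-SVP in the gas phase is 8.8 kcal/mol higher than counted from the separated molecules. The depth of the complex is no sharp number here: in a double-zeta basis close partners borrow each other's basis functions, and that lowers both the complex and the transition state by a few kcal/mol against the separated molecules.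

I turn to the method. One set of structures, the saddle point and the minima on both sides as optimised at B3LYP-D3(BJ)/def2-SVP, gives a barrier in electronic energy above the separated molecules in the gas phase of 8.7 kcal/mol at B3LYP-D3(BJ)/def2-SVP, 12.6 kcal/mol at M06-2X/6-31G(d), 7.1 kcal/mol at PBE0-D3(BJ)/def2-SVP, 10.6 kcal/mol at PBE0-D3(BJ)/def2-TZVP and 17.0 kcal/mol at ωB97M-V/def2-TZVP. Now I hold the levels one at a time against the level that made the geometries. I begin with this comparison: in electronic energy in the gas phase, the change from B3LYP-D3(BJ)/def2-SVP to M06-2X/6-31G(d)//B3LYP-D3(BJ)/def2-SVP raises the barrier, counted from the separated molecules, by 3.9 kcal/mol. I go on to the next one: in electronic energy in the gas phase, the change from B3LYP-D3(BJ)/def2-SVP to PBE0-D3(BJ)/def2-SVP//B3LYP-D3(BJ)/def2-SVP lowers the barrier, counted from the separated molecules, by 1.6 kcal/mol. I finish the comparisons here: in electronic energy in the gas phase, the change from B3LYP-D3(BJ)/def2-SVP to PBE0-D3(BJ)/def2-TZVP//B3LYP-D3(BJ)/def2-SVP raises the barrier, counted from the separated molecules, by 1.9 kcal/mol.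

Now the far end of the path. The calculation gives a -42.9 kcal/mol reaction energy in electronic energy between the minima at the two ends of the path at B3LYP-D3(BJ)/def2-SVP in the gas phase. The step ends with a -45.4 kcal/mol reaction energy in electronic energy between the minima at the two ends of the path at ωB97M-V/def2-TZVP//B3LYP-D3(BJ)/def2-SVP in the gas phase.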